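`CC[N+:3](=[CH2:6])[O-:2].C[C:1](C)=[CH:9]CC#N`

How do the atoms of this nitrone and this alkene end up in one ring?

Let us take it slowly, and begin with the ring of five atoms in which the bonds change, C6, N3, O2, C9 and C1, and with the reaction as drawn: `CC[N+:3](=[CH2:6])[O-:2].C[C:1](C)=[CH:9]CC#N>>CC[N:3]1[CH2:6][C:1](C)(C)[C@H:9](CC#N)[O:2]1`. The step drawn here, read from left to right, is a 1,3-dipolar cycloaddition of a nitrone to an alkene.

Read the two reactants one at a time. In `CC[N+:3](=[CH2:6])[O-:2]` the ethyl group stands on N3, which carries the positive charge. N3 holds C6 by a double bond and O2 by a single one, and O2 carries the negative charge. C6 is a methylene end with two hydrogens. In `C[C:1](C)=[CH:9]CC#N` C1 bears two methyl groups and no hydrogen, and it is doubly bonded to C9. C9 bears one hydrogen and the cyanomethyl group.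

Now compare the two sides of the arrow. The chain C6, N3, O2 has three atoms, and each of its ends finds one end of C1-C9: C6 goes to C1 and O2 goes to C9. Two bonds form, C6-C1 and O2-C9. C6-N3 drops to a single bond, and C1-C9 drops to a single bond. The new ring carries the ethyl group on N3, the two methyl groups on C1 and the cyanomethyl group on C9. The transition state is exo, with the cyanomethyl group as the reference group.

Two conventions come in here, and they hold for the whole walk along the path. For the energies, the level is B3LYP-D3(BJ)/def2-SVP in the gas phase, the energies are given in electronic energy and a barrier is counted from the complex of the two partners, unless something else is named. For the bonds, by bond order is meant the Wiberg bond order in the IAO basis.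

Look at the pair C6 and C1, and at the pair O2 and C9. 26% into the stretch of the path in which the bonds change, the electronic energy at B3LYP-D3(BJ)/def2-SVP in the gas phase stands at 12.1 kcal/mol above the complex of the two partners; C6-C1 is 2.43 Å long (bond order 0.15), O2-C9 is 2.33 Å long (0.14).

Where does the transition state lie? The transition state comes at 49% of the stretch of the path in which the bonds change.

How far have the two forming bonds come there? At the transition state the two forming bonds stand, on average, at 39% of their change in bond order; under 40% counts as early and over 60% as late, so it is early; the per cent of the stretch measures something else, the place on the way.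

How high is the barrier? The calculation gives a 16.3 kcal/mol barrier above the complex of the two partners, in electronic energy at B3LYP-D3(BJ)/def2-SVP in the gas phase. Beside it stands a 19.3 kcal/mol barrier above the complex of the two partners, in electronic energy at ωB97M-V/def2-TZVP//B3LYP-D3(BJ)/def2-SVP in the gas phase. The path runs in one stage.

Now go on over the top and return to the same two pairs of atoms, C6 with C1 and O2 with C9. 98% into the stretch of the path in which the bonds change, the electronic energy at B3LYP-D3(BJ)/def2-SVP in the gas phase stands at 12.2 kcal/mol below the complex of the two partners; C6-C1 is 1.59 Å long (bond order 0.93), O2-C9 is 1.59 Å long (0.86). At 98% of that stretch the path is not yet at its end: the energy there lies 8.8 kcal/mol above the minimum at the product end of the path. The step has a reaction energy that comes to -21.0 kcal/mol between the minima at the two ends of the path, in electronic energy at B3LYP-D3(BJ)/def2-SVP in the gas phase.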